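How high is the barrier of `[C@@H]1(NC(=O)/[CH:6]=[CH:2]/C=C)[C@@H](O)[C@@H]([C@@H](CO)n2c1nc(c2)CCc1ccccc1)O.[CH:4]1=[CH:8][CH:1]=[CH:7]C1>>[C@@H:2]1([C@@H:6]([C@@H:7]2[CH:1]=[CH:8][C@H:4]1C2)C(=O)N[C@@H]1[C@@H](O)[C@@H]([C@H](n2c1nc(c2)CCc1ccccc1)CO)O)C=C`, and how long are C2-C4 and C6-C7 at the saddle?

The forecaster thought that the cyclopentadiene would add in one concerted act across the alkene beside the amide carbonyl. The forecaster saw the drawings, the bonds that change, the method and what was asked, and no number. The forecaster judged the amide a fairly weak acceptor, since nitrogen donation should damp the pull of the carbonyl. The forecaster reasoned that activation should be less than with an ester or a ketone. The forecaster expected the vinyl group to lower the acceptor orbital somewhat. The forecaster thought the cyclopentadiene very reactive, and it reasoned that the intrinsic barrier should be low. The forecaster inferred a figure for the barrier from these points.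

Now take the two lengths, as the forecaster did. The forecaster reasoned that the acceptor would polarise the alkene. It reasoned that the beta carbon C2 should be the more electrophilic end with the larger orbital coefficient, so C2-C4 should be the shorter distance. The forecaster expected the vinyl group on C2 to favour C6-C7 by stabilising developing charge there. The forecaster concluded that the gap between the two lengths should be small, with C6-C7 the longer.

Let us turn to the calculation. In kind, the step is a Diels-Alder reaction. Both energies and geometries were computed with a neural network potential, OrbMol v2. The potential was built to copy ωB97M-V/def2-TZVPD. A small network trained on similar steps at the potential's target DFT level corrected both geometries and energies. Here, gas-phase electronic energy is meant, measured from the isolated molecules. The overall step comes with an energy change of -24.6 kcal/mol, between the isolated, relaxed molecules of both sides. For the climb itself, the calculation shows an activation barrier of 14.3 kcal/mol. The blind forecast of 12.0 kcal/mol for the barrier ended up 2.3 kcal/mol too low. The path was followed from a single starting conformer.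

Next we look at the bonds, and one convention comes in here: GFN2-xTB gave the Wiberg bond orders and the charges. Read the drawn structures once more. C2-C4 and C6-C7 form as new bonds. C2-C6, C4-C8 and C1-C7 each drop to a single bond, and C8-C1 rises to a double bond.

At the transition state, the two new bonds show C2-C4 with a bond order of 0.36 at the transition state and C6-C7 with a bond order of 0.30. The old alkene of the substrate has C2-C6 with a bond order of 1.41. Within the cyclopentadiene part, the same picture holds C4-C8 with a bond order of 1.44, C8-C1 with a bond order of 1.41 and C1-C7 with a bond order of 1.47.

Lengths answer the second half of your question. In the product, the new bonds measure C2-C4 at 1.57 Å at the path's end and C6-C7 at 1.57 Å at the path's end. The optimised saddle point has C2-C4 of length 2.13 Å. The forecast of 2.20 Å for C2-C4 turned out 0.07 Å too long. Its partner bond comes as C6-C7 at 2.24 Å at the saddle. The forecast of 2.30 Å for C6-C7 turned out 0.06 Å too long. The carbonyl group on the alkene lies under the diene (endo), and the other approach is not told here.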